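`COC(=O)c1cn[nH:7][c:9](=[O:5])c1.[OH2:8]`

Notes for later, so I can rebuild this from the drawing alone. The ring has six atoms, two of them adjacent nitrogens, and the ester group sits on a ring carbon two ring bonds away from C9. The reacting edge of the ring is N7, which carries H7, and right next to it C9, which carries O5 as a carbonyl oxygen. The second ring nitrogen, bonded to N7, has no hydrogen on either side of the equation. The other partner is one water molecule, with its oxygen O8 carrying H8.

The reaction as drawn: `COC(=O)c1cn[nH:7][c:9](=[O:5])c1.[OH2:8]>>COC(=O)c1cn[n:7][c:9]([OH:5])c1.[OH2:8]`

As drawn, from left to right, this step is a tautomerisation by a 1,3-proton shift over one relay molecule.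

Reading the two sides against each other: H7 leaves N7 and lands on O8, while H8 leaves O8 and lands on O5. So H7-N7 and O8-H8 break, and H7-O8 and O5-H8 form. As drawn, C9-O5 drops to a single bond, and C9 now carries a hydroxyl group made of O5 and the former H8. N7 ends up with no hydrogen. The water on the right is again water, but O8 holds the former H7 in place of H8. The ester group looks the same on both sides.

Two conventions to fix now. Read every energy as electronic energy at B3LYP-D3(BJ)/ma-def2-SVP (with p functions on hydrogen) in a conductor-like polarizable continuum model of water unless the sentence names something else, and every barrier as measured from the complex of the two partners; the geometries were optimised in that medium too. Bond orders are Wiberg bond orders in the IAO basis and charges are IAO charges.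

Now the path, watching H7 between N7 and O8, and H8 between O8 and O5. 52% of the way along the stretch of the path in which the bonds change the electronic energy at B3LYP-D3(BJ)/ma-def2-SVP (with p functions on hydrogen) in a conductor-like polarizable continuum model of water lies 17.6 kcal/mol above the complex of the two partners; H7-O8 measures 1.17 Å (bond order 0.47), O5-H8 measures 1.36 Å (0.32), H7-N7 measures 1.37 Å (0.41), O8-H8 measures 1.11 Å (0.55).

Where does the transition state lie? The transition state comes at 54% of the stretch of the path in which the bonds change. The climb to it comes to a 17.8 kcal/mol barrier at B3LYP-D3(BJ)/ma-def2-SVP (with p functions on hydrogen) in a conductor-like polarizable continuum model of water, in electronic energy, above the complex of the two partners. Beside that stands an 18.8 kcal/mol barrier at ωB97M-V/def2-TZVP//B3LYP-D3(BJ)/ma-def2-SVP (with p functions on hydrogen) in a conductor-like polarizable continuum model of water, in electronic energy, above the complex of the two partners.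

How far have the four forming and breaking bonds moved at that saddle point? The four forming and breaking bonds have made 52% of their change in bond order at the transition state, on average: by that measure (under 40% early, over 60% late) it is central; where it lies on the way, in per cent of the stretch, is another measure.

Which has come further there, H7-N7 or O5-H8? At the transition state, O5-H8 is less advanced than H7-N7.

And H7-O8 against O8-H8? At the transition state, H7-O8 is further along than O8-H8.

Do H7-N7 and H7-O8, the two bonds of H7, change together or one after the other? Along the path H7-O8 and H7-N7 change together.

And the two bonds of H8, O5-H8 and O8-H8? Along the path O5-H8 and O8-H8 change together.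

The path runs in one stage.

Then N7, O8 and O5 once more, with H7 and H8 as the atoms to locate. 95% of the way along the stretch of the path in which the bonds change the electronic energy at B3LYP-D3(BJ)/ma-def2-SVP (with p functions on hydrogen) in a conductor-like polarizable continuum model of water lies 8.9 kcal/mol above the complex of the two partners; H7-O8 measures 1.00 Å (bond order 0.72), O5-H8 measures 1.01 Å (0.69), H7-N7 measures 1.72 Å (0.16), O8-H8 measures 1.62 Å (0.17). For the step as a whole the calculation gives a reaction energy of 7.8 kcal/mol at B3LYP-D3(BJ)/ma-def2-SVP (with p functions on hydrogen) in a conductor-like polarizable continuum model of water, in electronic energy, between the minima at the two ends of the path.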